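Before quoting any barrier, look at what is drawn. In `[CH:3]#[N+:9][CH2-:8]` the carbon C3 bears one hydrogen and is triply bonded to N9, which carries the formal positive charge; C8 is a methylene end with the formal negative charge. In `COB(OC)/[CH:2]=[CH:4]/C` the alkene carbon C2 bears the boron atom with its two methoxy groups, and C4 bears a methyl group, the two substituents lying trans across the double bond. The product `COB(OC)[C@@H:2]1[CH:3]=[N:9][CH2:8][C@H:4]1C` is a five-membered ring. To reach it, C3-C2 forms and C8-C4 forms, while C2-C4 drops to a single bond. In the drawn product C3 and N9 share a double bond, and the boron group and the methyl group sit on neighbouring ring carbons.

So much for the drawing. How high is the saddle point between these structures, and from where is the height counted? A number without its convention answers nothing, and the convention is this: unless something else is named, an energy here is an electronic energy at ωB97M-V/def2-TZVP on geometries from B3LYP-D3(BJ)/def2-SVP in the gas phase, and a barrier is counted from the separated molecules.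

With that fixed, the step has a 4.2 kcal/mol barrier in electronic energy above the separated molecules at ωB97M-V/def2-TZVP//B3LYP-D3(BJ)/def2-SVP in the gas phase.

Does that figure belong to the saddle point, or to the method that evaluated it? The way to find out is to freeze the geometries and change only the method: keeping the structures of the saddle point and of the minima on both sides as B3LYP-D3(BJ)/def2-SVP gave them, the barrier in electronic energy above the separated molecules in the gas phase is 1.3 kcal/mol at B3LYP-D3(BJ)/def2-SVP, 1.4 kcal/mol at M06-2X/6-31G(d), 4.6 kcal/mol at M06-2X/def2-TZVP, -0.1 kcal/mol at PBE0-D3(BJ)/def2-SVP and 4.2 kcal/mol at ωB97M-V/def2-TZVP.

What does each of these amount to against the method that produced the geometries? Taking them in turn, set against B3LYP-D3(BJ)/def2-SVP, M06-2X/6-31G(d)//B3LYP-D3(BJ)/def2-SVP moves the barrier, counted from the separated molecules, by 0.2 kcal/mol, which counts as about the same, both in electronic energy in the gas phase. With the same functional and the other basis, set against B3LYP-D3(BJ)/def2-SVP, M06-2X/def2-TZVP//B3LYP-D3(BJ)/def2-SVP raises the barrier, counted from the separated molecules, by 3.3 kcal/mol, both in electronic energy in the gas phase. For the remaining functional, set against B3LYP-D3(BJ)/def2-SVP, PBE0-D3(BJ)/def2-SVP//B3LYP-D3(BJ)/def2-SVP lowers the barrier, counted from the separated molecules, by 1.4 kcal/mol, both in electronic energy in the gas phase.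

One question is left: what does a surrounding medium do to the same height? For the first continuum, going from the gas phase to a conductor-like polarizable continuum model of toluene at B3LYP-D3(BJ)/def2-SVP, in electronic energy, moves the barrier, counted from the separated molecules, by 1.0 kcal/mol, which counts as about the same. Described by the other model, going from the gas phase to the SMD (solvation model based on density) continuum model of toluene at B3LYP-D3(BJ)/def2-SVP, in electronic energy, moves the barrier, counted from the separated molecules, by 0.6 kcal/mol, which counts as about the same. Turning to the second solvent, going from the gas phase to a conductor-like polarizable continuum model of acetonitrile at B3LYP-D3(BJ)/def2-SVP, in electronic energy, raises the barrier, counted from the separated molecules, by 1.7 kcal/mol. Finally, going from the gas phase to the SMD (solvation model based on density) continuum model of acetonitrile at B3LYP-D3(BJ)/def2-SVP, in electronic energy, raises the barrier, counted from the separated molecules, by 1.3 kcal/mol.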